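In `c1ccc([S@:2]([CH2:9][CH:3]=[CH2:8])=[O:4])nc1>>c1ccc([S:2][O:4][CH2:8][CH:3]=[CH2:9])nc1`, C8-O4 has to be made and C9-S2 has to be broken. The step drawn here, read from left to right, is a [2,3]-sigmatropic rearrangement of an allylic sulfoxide or selenoxide (the Mislow-Evans type).

What is the starting molecule? It is a sulfoxide whose sulfur, S2, carries three groups: the oxygen O4, drawn with a double bond, a pyridine ring and the methylene carbon C9. The pyridine is a six-membered ring with one nitrogen, and S2 is attached to the ring carbon next to that nitrogen. The configuration at S2 is drawn as defined. C9 is joined to C3, a carbon bearing one hydrogen, and C3 is double-bonded to C8, a terminal methylene carbon.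

Which other bonds change? The reacting atoms make a chain from O4 through S2, C9 and C3 to C8, and the two ends of that chain are the pair that becomes bonded. Along the chain, C8-C3 drops to a single bond, C3-C9 rises to a double bond, and S2-O4 drops to a single bond. The pyridine ring and its bond to S2 appear unchanged on both sides.

What do the reacting atoms form at the saddle point? S2, O4, C8, C3 and C9 form a ring of five atoms there.

What is new in the product? O4 now stands between S2 and C8, in a chain of sulfur, oxygen and carbon joined by single bonds, and S2 bears only O4 and the pyridine ring, with no configuration drawn. The allyl group is now attached through C8, and C9 is its terminal methylene end.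

Geometries from B3LYP-D3(BJ)/def2-SVP; on them electronic energies in the gas phase, barriers from the reactant at its lowest located minimum. From B3LYP-D3(BJ)/def2-SVP to ωB97M-V/def2-TZVP this step's barrier goes from 12.1 kcal/mol to 24.8 kcal/mol: by +12.7 kcal/mol. Eight of ten of the 114 steps of its class computed alike show a move between +7.4 kcal/mol and +13.5 kcal/mol, with a median of +12.1 kcal/mol: this step lies inside that span. Add the class's median to a barrier at B3LYP-D3(BJ)/def2-SVP: in eight of ten or more of these steps the sum lay within 4.7 kcal/mol of the barrier at ωB97M-V/def2-TZVP; on a next step of the class allow for as much. On this step itself 12.1 kcal/mol with the median added gives 24.2 kcal/mol, 0.6 kcal/mol from the 24.8 kcal/mol at ωB97M-V/def2-TZVP: within that allowance; without the median added the miss is 12.7 kcal/mol; this step is itself among the 114 steps counted.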